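`CC(C)[C:6](=[CH2:9])[N-:2][N+:3]#[C:4]c1ccccc1>>CC(C)[C:6]1=[N:2][N:3]=[C:4](c2ccccc2)[CH2:9]1`

`c1ccc([C:4]#[N+:3][N-:2][C:6](c2cccnc2)=[CH2:9])cc1>>c1ccc([C:4]2=[N:3][N:2]=[C:6](c3cccnc3)[CH2:9]2)cc1`

The pair shown is made of two reactions of a single class: from left to right as drawn, a 1,5-electrocyclisation of an N-vinyl nitrile imine each time.

Both reactions are built on one chain of five atoms, C9, C6, N2, N3 and C4, with a phenyl group on C4. In the isopropyl member and in the 3-pyridyl member alike, the left-hand side is an open-chain molecule. Its methylene end, C9, is double-bonded to C6, and C6 is bonded to N2. N2 carries a formal negative charge and is bonded to N3, which carries a formal positive charge and is triple-bonded to C4. The right-hand side of each reaction is a neutral five-membered ring of these same five atoms. The new bond is C4-C9, which joins the two ends of the chain and closes the ring. The drawing shows no bond broken outright. C6-C9 drops to a single bond, N2-C6 rises to a double bond, and the triple bond C4-N3 is a double bond on the right-hand side. The formal charges on N2 and N3 are gone.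

The one group that is changed stands on C6: an isopropyl group, bonded through its central carbon, in the isopropyl member, and a 3-pyridyl group, bonded through a ring carbon, in the 3-pyridyl member. On the left-hand side, this group is attached directly to the alkene carbon C6. On the right-hand side, it is attached to the same atom, now the ring atom between N2 and C9, and C9 is an end of the new bond.

Only the kind of energy changes; level and medium stay B3LYP-D3(BJ)/def2-SVP and the gas phase; two reaction energies within 1.0 kcal/mol of each other are too close to call; otherwise the more negative one is named as the lower; the structures of reactants and products were optimised once, at B3LYP-D3(BJ)/def2-SVP, and their harmonic frequencies come from that level too; for both members the reaction energy is taken between the reactant and the product, each at its lowest located minimum, right-hand side less left-hand side; in the free energies the temperature is 298.15 K and each molecule is an ideal gas at 1 atm.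

For the reaction energy in electronic energy the calculation returns -39.9 kcal/mol for the isopropyl member and -41.9 kcal/mol for the 3-pyridyl member: a difference of 2.0 kcal/mol, and the 3-pyridyl member lies lower.

In free energy, -36.4 kcal/mol is computed as the reaction energy of the isopropyl member, -38.0 kcal/mol as that of the 3-pyridyl member: a difference of 1.6 kcal/mol, and the 3-pyridyl member lies lower.

The difference, the 3-pyridyl member's reaction energy less the isopropyl member's, is itself a reaction energy: that of a formal exchange, the 3-pyridyl member's reaction run forwards and the isopropyl member's run backwards.

The shifts from electronic energy to free energy are +3.5 kcal/mol (the isopropyl member) and +3.9 kcal/mol (the 3-pyridyl member): the difference goes from -2.0 kcal/mol to -1.6 kcal/mol, a change of 0.4 kcal/mol.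

Within the class (86 counted pairs from 59 reactions), signs aside, the median is 3.6 kcal/mol for a reaction energy's shift and 0.3 kcal/mol for a difference's change, and 0.7 kcal/mol bounds the change in eight pairs out of ten; ranking is possible in electronic energy for 54 pairs: in free energy the ranking comes out the same in 49, opposite in none, too close to call in 5; this pair is part of that count.

If a further pair from the class is to be judged, the difference in free energy can be put equal to the one in electronic energy, a rule that is off by 0.7 kcal/mol or less eight times out of ten; of the 54 ranked pairs the ranking survives in 49; single reaction energies are shifted at least twice as much, 3.6 kcal/mol against 0.3 kcal/mol in the median; agreement between the two settings is counted; the accuracy of the harmonic treatment is a separate matter.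

In this pair the difference changes by 0.4 kcal/mol, within the rule's 0.7 kcal/mol; and the 3-pyridyl member keeps the lower reaction energy from electronic energy to free energy.

How often such an estimate holds was counted on some computed cases of the class; for further cases it may hold less often.

On the same geometries the more reliable ωB97M-V/def2-TZVP gives electronic reaction energies of -51.3 kcal/mol for the isopropyl member and -52.4 kcal/mol for the 3-pyridyl member.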